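How far does the barrier of this ring closure move when the isopropyl group on the nitrile oxide carbon is exchanged for a 3-chlorophenyl group?

Let us begin with the drawings, before any energy is named. The isopropyl member is `CC(C)[C:7]#[N+:5][O-:4].CO[C:9]#[CH:3]>>CO[c:9]1[c:7](C(C)C)[n:5][o:4][cH:3]1`, and the 3-chlorophenyl member is `Clc1cccc([C:7]#[N+:5][O-:4])c1.CO[C:9]#[CH:3]>>CO[c:9]1[c:7](-c2cccc(Cl)c2)[n:5][o:4][cH:3]1`. In both, the alkyne is the same molecule, `[CH:3]#[C:9]OC`, with its methoxy group on C9 and a hydrogen on C3. The group that varies sits directly on C7, an atom that gains a bond: C7-C9 forms at that end, and O4-C3 forms at the other. The atoms C7, N5, O4, C3 and C9 end up in a ring of five atoms.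

From these structures alone, the forecaster reasoned that the 3-chlorophenyl group should pull electron density out of the dipole and lower its empty orbital. It thought that this orbital would then interact more strongly with the methoxy-bearing alkyne. The isopropyl group was thought to raise that orbital. The forecaster also pictured the branched isopropyl group meeting the methoxy group during the approach of C7 to C9. The forecaster concluded that the 3-chlorophenyl member would have the lower barrier, and it also guessed how wide the gap would be.

Unless something else is named, an energy here is an electronic energy at ωB97M-V/def2-TZVP on geometries from B3LYP-D3(BJ)/def2-SVP in the gas phase and a barrier is counted from the separated molecules. Concerning the order of the two members, the blind forecast that the 3-chlorophenyl member would have the lower barrier does not hold: the barrier in electronic energy above the separated molecules at ωB97M-V/def2-TZVP//B3LYP-D3(BJ)/def2-SVP in the gas phase for the 3-chlorophenyl member, 15.7 kcal/mol, is higher than that for the isopropyl member, 14.6 kcal/mol. The blind forecast of 1.5 kcal/mol for the gap by which the 3-chlorophenyl member would lie below the other, both barriers taken in electronic energy above the separated molecules at ωB97M-V/def2-TZVP//B3LYP-D3(BJ)/def2-SVP in the gas phase, came out 2.6 kcal/mol too large. Across the exchange of groups, the barrier in electronic energy above the separated molecules at ωB97M-V/def2-TZVP//B3LYP-D3(BJ)/def2-SVP in the gas phase of the 3-chlorophenyl member lies 1.1 kcal/mol above that of the isopropyl member.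

Now take each transition state in turn, and compare the bonds one at a time. Bond orders are Wiberg bond orders in the IAO basis and charges are IAO charges, at B3LYP-D3(BJ)/def2-SVP. The changed group stands on C7, and the bond to ask about next is C7-C9. Here, C7-C9 at the transition state of the isopropyl member, 2.18 Å, is shorter than that bond at the transition state of the 3-chlorophenyl member, 2.24 Å. Then comes O4-C3, the other new bond, at the oxygen end of the same molecule. For this bond, O4-C3 at the transition state of the 3-chlorophenyl member, 2.33 Å, is shorter than that bond at the transition state of the isopropyl member, 2.40 Å. On the oxygen atom itself, the charge on O4 at the transition state of the isopropyl member, -0.32 e, is more negative than that at the transition state of the 3-chlorophenyl member, -0.28 e. Turning to the carbon atoms, the two members are about the same in the charge on C7, the charge on C9 and the charge on C3, all at the transition state. The transition state is early in both members. Where the step ends, the reaction energy in electronic energy between the separate, relaxed molecules of the two sides at ωB97M-V/def2-TZVP//B3LYP-D3(BJ)/def2-SVP in the gas phase for the isopropyl member, -87.4 kcal/mol, and that for the 3-chlorophenyl member, -88.0 kcal/mol, are about the same. Read with the method used for the geometries, the barrier in electronic energy above the separated molecules at B3LYP-D3(BJ)/def2-SVP in the gas phase for the isopropyl member, 9.8 kcal/mol, is lower than that for the 3-chlorophenyl member, 11.0 kcal/mol.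

Does the barrier go with the O4-C3 distance at the transition state in this pair?

In this pair the lower barrier in electronic energy above the separated molecules at ωB97M-V/def2-TZVP//B3LYP-D3(BJ)/def2-SVP in the gas phase goes with the longer O4-C3 distance at the transition state.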